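In `COc1ccc([C:3](=[O:5])[SiH:8](C)C)cc1>>COc1ccc([C:3][O:5][SiH:8](C)C)cc1`, the carbonyl carbon C3 stands between two groups: a benzene ring with a methoxy group para to C3, and a silyl group whose silicon Si8 bears one hydrogen and two methyl groups. As drawn, from left to right, this step is a 1,2-shift of silicon from carbon to oxygen in an acylsilane. The three reacting atoms form a chain in the reactant, with Si8 singly bonded to C3 and the terminal oxygen O5 double-bonded to C3. Both structures are neutral as drawn, and they are isomers. Si8 is the atom that changes its partner: in the same step, the Si8-O5 bond forms and the Si8-C3 bond breaks. C3-O5 drops to a single bond. What is new in the product is the link from oxygen to silicon. O5 now bears C3 and Si8, while C3 bears just the ring and O5, which makes it a two-coordinate carbene carbon as drawn. Electronic energies in the gas phase, barriers from the reactant at its lowest located minimum; both levels on geometries from B3LYP-D3(BJ)/def2-SVP. This step's barrier is 27.9 kcal/mol at M06-2X/def2-TZVP and 27.8 kcal/mol at ωB97M-V/def2-TZVP: it moves by -0.1 kcal/mol. In its class, 87 steps computed alike, the same change comes to -0.2 kcal/mol in the median and to between -0.4 kcal/mol and 0.0 kcal/mol in eight of ten: this step lies inside that span. The class's median move is small, -0.2 kcal/mol, so it is the allowance that counts; take the barrier at M06-2X/def2-TZVP of a next step computed alike and add the median of its class; the barrier at ωB97M-V/def2-TZVP should lie within 0.2 kcal/mol of that: the sum lay that near in eight of ten or more of the steps counted. This step's own barriers, 27.9 kcal/mol at M06-2X/def2-TZVP and 27.8 kcal/mol at ωB97M-V/def2-TZVP, differ by 0.1 kcal/mol; the class's median added gives a sum of 27.7 kcal/mol, 0.1 kcal/mol away: within the allowance. The 87 steps counted do not include this step.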